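`COC(=O)[C:3]1=[C:2](c2ncco2)[C@H:7]2CC[C@@H:5]1[C:6]2=[O:9]`

The bonds at stake are C7-C6 and C5-C6, in the reaction `COC(=O)[C:3]1=[C:2](c2ncco2)[C@H:7]2CC[C@@H:5]1[C:6]2=[O:9]>>COC(=O)[C:3]1=[CH:5]CC[CH:7]=[C:2]1c1ncco1.[C-:6]#[O+:9]`. The step drawn here, read from left to right, is a cheletropic loss of carbon monoxide from a cyclic ketone to a diene. The reactant is a bicyclic ketone. Its bridgehead carbons C5 and C7 are linked by three bridges: the carbonyl carbon C6 alone, an unsubstituted two-carbon chain, and the alkene carbons C3 and C2. C3 carries a methyl ester group and C2 an oxazole ring, attached through the ring carbon that lies between its nitrogen and its oxygen. C5 and C7 each bear one hydrogen. The product side holds two molecules. One is a diene built on a ring of six carbons; the other is carbon monoxide. C6 and O9 make up carbon monoxide, and the oxygen is the ketone's own. C7-C6 breaks and C5-C6 breaks, which frees C6 from both bridgeheads. No pair of atoms unbonded in the reactant is bonded on the product side. What changes beyond those two cleavages is the order of bonds. C7-C2 rises to a double bond, C3-C5 rises to a double bond, and C2-C3 drops to a single bond. C6-O9, drawn double in the ketone, is drawn triple in carbon monoxide, where C6 bears a formal negative charge and O9 a formal positive one. Both reaction energies are taken between the separate, relaxed molecules of the two sides, the reactant side's energy being taken off the product side's; energies, geometries and harmonic frequencies alike come from B3LYP-D3(BJ)/def2-SVP, gas phase; the class is one in which one molecule becomes two; 298.15 K, every species an ideal gas at 1 atm. This step has an electronic reaction energy of 11.4 kcal/mol; in free energy it stands at -3.1 kcal/mol: a correction of -14.5 kcal/mol. The entropy term alone comes to -11.8 kcal/mol: two molecules move and turn freely where one did, and what was vibration is now free motion; the remaining -2.7 kcal/mol of the correction comes from zero-point energy and thermal enthalpy. Whatever the class, over 8,144 computed steps in which one molecule becomes two, the largest with 24 non-hydrogen atoms, the corrections centre on a median of -15.1 kcal/mol, with four in five between -17.1 kcal/mol and -13.3 kcal/mol; a step of an unknown class can go by this: take 15.1 kcal/mol off its electronic reaction energy, give or take 2.0 kcal/mol. That margin comes from the steps counted, most of which lose a small molecule, and does not hold for every class: many steps that split a molecule take off about 18 kcal/mol. The 454 steps counted for this class have their median correction at -14.8 kcal/mol, and four in five of the corrections lie between -15.3 kcal/mol and -14.1 kcal/mol; the step told here stands inside that range. The finer rule puts the reaction energy in free energy of a further step of the class at its electronic reaction energy less 14.8 kcal/mol, margin 0.7 kcal/mol, that range's farthest reach from its median; the two margins come from how far the corrections scatter; the error of the level itself is in neither. This step by the coarser rule: -3.7 kcal/mol, against -3.1 kcal/mol from the calculation, a gap of 0.6 kcal/mol, inside that rule's margin of 2.0 kcal/mol. By the class's rule the estimate is 11.4 kcal/mol less 14.8 kcal/mol, or -3.4 kcal/mol: a gap of 0.3 kcal/mol to the computed -3.1 kcal/mol, inside that rule's margin of 0.7 kcal/mol; the nearer estimate is the class's. B3LYP-D3(BJ)/def2-SVP puts this step's electronic reaction energy too high: on the same geometries ωB97M-V/def2-TZVP gives +6.5 kcal/mol.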